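A: We start at the reactant end, with the ring closed. The step as drawn is `O=[C:9]1[N:6](CCC(F)F)[C:5](=O)[N:3]1CCC(F)F>>O=[C:9]=[N:6]CCC(F)F.O=[C:5]=[N:3]CCC(F)F`.

B: As drawn, from left to right, this step is an uncatalysed cycloreversion of an isocyanate dimer (a 1,3-diazetidine-2,4-dione), computed in the gas phase.

A: Read the dimer `O=[C:9]1[N:6](CCC(F)F)[C:5](=O)[N:3]1CCC(F)F` round its ring: C9, N6, C5, N3, and back to C9. That is a four-membered ring of alternating carbon and nitrogen atoms. C9 and C5 each carry a carbonyl oxygen, and N6 and N3 each carry the same side chain, two methylene groups ending in a difluoromethyl group.

B: Then the drawing tells us which ring bonds go.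

A: Two bonds break, N6-C5 and C9-N3. They stand opposite each other in the ring and share no atom. N6-C9 rises to a double bond, and N3-C5 rises to a double bond as well.

B: So C9 stays with N6 in `O=[C:9]=[N:6]CCC(F)F`, and C5 stays with N3 in `O=[C:5]=[N:3]CCC(F)F`.

A: Those two are the same molecule, an isocyanate with one side chain.

B: Then the conventions, ahead of any numbers.

A: Bond orders are Wiberg bond orders in the IAO basis. What follows is electronic energy at B3LYP-D3(BJ)/def2-SVP in the gas phase, with each barrier counted from the minimum at the reactant end of the path, wherever nothing else is named.

B: Where does the transition state lie?

A: The transition state comes at 62% of the stretch of the path in which the bonds change. Judged by how far the bond changes have come at the transition state, 66% on average (under 40% early, over 60% late), the transition state is late; the per cent of the stretch says where it lies on the way, which is another measure.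

B: Let us watch C9 and N3 there, then N6 and C5.

A: For N6-C5 and C9-N3, 62% of the way along the stretch of the path in which the bonds change, the electronic energy at B3LYP-D3(BJ)/def2-SVP in the gas phase lies 35.5 kcal/mol above the minimum at the reactant end of the path; N6-C5 measures 1.67 Å (bond order 0.57), C9-N3 measures 2.37 Å (0.11).

B: How high is the barrier?

A: The step costs a 35.5 kcal/mol barrier at B3LYP-D3(BJ)/def2-SVP in the gas phase, in electronic energy, above the minimum at the reactant end of the path. Beside it stands a 35.1 kcal/mol barrier at ωB97M-V/def2-TZVP//B3LYP-D3(BJ)/def2-SVP in the gas phase, in electronic energy, above the minimum at the reactant end of the path.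

B: Do N6-C5 and C9-N3 change together or one after the other?

A: Along the path N6-C5 lags behind C9-N3. C9-N3 is further along than N6-C5 at the transition state. Along the path the bonds change in one stage.

B: How far along the stretch does each of the two bonds reach half of its change?

A: C9-N3 reaches half of its change at 35% of the stretch of the path in which the bonds change, and N6-C5 reaches half of its change at 67% of that stretch.

B: Look once more at N6-C5 and C9-N3, at a point beyond the transition state.

A: On those two bonds, 98% of the way along the stretch of the path in which the bonds change, the electronic energy at B3LYP-D3(BJ)/def2-SVP in the gas phase lies 25.2 kcal/mol above the minimum at the reactant end of the path; N6-C5 measures 2.23 Å (bond order 0.11), C9-N3 measures 2.73 Å (0.01). The path goes on beyond the point at 98% of that stretch: the energy there is still 19.3 kcal/mol above the minimum at the product end of the path. The calculation gives a reaction energy of 5.9 kcal/mol at B3LYP-D3(BJ)/def2-SVP in the gas phase, in electronic energy, between the minima at the two ends of the path.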